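Which groups sit at the reacting atoms? You can read them off the drawing: `CC(=O)[CH:9]=[N+:2]=[N-:1].CCOC(=O)C[C:7]#[CH:8]>>CCOC(=O)C[C:7]1=[CH:8][N:1]=[N:2][C@H:9]1C(C)=O`. As drawn, from left to right, this step is a 1,3-dipolar cycloaddition of a diazo compound to an alkyne. The molecule on the left is a diazo ketone: C9 carries one hydrogen and an acetyl group and is double-bonded to N2, with the formal positive charge on N2 and the formal negative charge on the end atom N1. The molecule on the right is a terminal alkyne: C8 carries one hydrogen, and C7 carries a methylene group that links it to the carbonyl carbon of an ethyl ester. Which bonds change? Two bonds form, C9-C7 and N1-C8. C9-N2 drops to a single bond, and C7-C8 drops to a double bond. What do you get? A ring of five atoms, C7, C8, N1, N2 and C9, with no formal charge on any of them, and C9 is a stereocentre as drawn, bonded to its hydrogen, the acetyl group, N2 and C7. The level is B3LYP-D3(BJ)/def2-SVP throughout, and the kind of energy is electronic; each barrier stands above the separated molecules; the structures are the gas-phase ones throughout, and a solvent model is laid on them in single-point calculations. This step's barrier stands at 16.0 kcal/mol in a conductor-like polarizable continuum model of acetonitrile and at 15.5 kcal/mol in the SMD (solvation model based on density) continuum model of acetonitrile, and the shift is -0.5 kcal/mol. Looking at all 520 counted steps of this class, the median shift of the barrier is -0.8 kcal/mol; eight of ten lie between -1.3 kcal/mol and -0.2 kcal/mol; this step belongs to those counted and lies within that span. Turning to a further step of this class, to get the barrier in the SMD model of acetonitrile, take 0.8 kcal/mol off the one in the conductor-like model of acetonitrile, the margin being 0.6 kcal/mol, the farthest that the span runs from its median; the margin tells how well the one model's barrier can stand in for the other's, nothing on either model's accuracy; at 0.6 kcal/mol the margin is over half of the median's 0.8 kcal/mol: the rule says which way the barrier shifts rather than how far. With this step's own numbers the rule reads 16.0 kcal/mol less 0.8 kcal/mol, or 15.2 kcal/mol; computed in the SMD model of acetonitrile, the barrier is 15.5 kcal/mol, and that leaves 0.3 kcal/mol, inside the margin; without the 0.8 kcal/mol of the rule the gap is 0.5 kcal/mol.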